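Begin at the reactant end of the path, before any bond has started to change. Here is the whole reaction as drawn, with its reacting atoms labelled: `C1CC([C:2]#[N+:3][S-:6])C1.FC(F)(F)[C:1]#[CH:8]>>FC(F)(F)[c:1]1[s:6][n:3][c:2](C2CCC2)[cH:8]1`. As drawn, from left to right, this step is a 1,3-dipolar cycloaddition of a nitrile sulfide to an alkyne.

What do you have in front of you at that end? Two molecules. The one on the left is `[S-:6][N+:3]#[C:2]C1CCC1`. Read it along its chain. C2 carries a cyclobutyl group, a ring of four carbons, and C2 is triply bonded to N3. N3 is joined in turn to the sulfur, S6. As drawn, N3 carries the formal plus charge and S6 the formal minus charge.

The other molecule is `[CH:8]#[C:1]C(F)(F)F`. Its two reacting atoms are C1 and C8, joined by a triple bond. C1 carries the trifluoromethyl group, and C8 is the end of the chain and carries one hydrogen.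

Where does this end up? Look at the product, `FC(F)(F)[c:1]1[cH:8][c:2](C2CCC2)[n:3][s:6]1`. It is a five-membered ring of three carbons, one nitrogen and one sulfur. Walk round that ring from the sulfur: S6, N3, C2, C8, C1, and back to S6.

Which bonds does that walk demand? Two bonds form, and none breaks as drawn. C2-C8 forms, joining the carbon that bears the cyclobutyl group to the carbon that bears the hydrogen. S6-C1 forms, joining the sulfur to the carbon that bears the trifluoromethyl group. The nitrogen and the sulfur stay joined from one end of the path to the other. C2-N3 and C8-C1, both triple bonds as drawn in the reactants, are both bonds of the ring in the product.

And what stands at the reacting atoms once the ring is closed? C1 still carries the trifluoromethyl group and sits next to S6. C2 still carries the cyclobutyl group and sits next to N3. C8 still carries its hydrogen and sits between C1 and C2. So the two substituents stand on the two ring carbons that flank the one carbon bearing hydrogen.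

How far a bond has come means the share that it has made of its change in Wiberg bond order between the path's two ends; energies are electronic, at B3LYP-D3(BJ)/def2-SVP, in the gas phase, counted from the complex of the two partners. The barrier comes to 6.8 kcal/mol, the reaction energy to -81.3 kcal/mol. The saddle point has C2-C8 at 2.36 Å (bond order 0.20) and S6-C1 at 2.74 Å (bond order 0.20). The 205 steps of its class, computed alike, have a median of 18% for how far the two forming bonds have come at the saddle point, and eight of ten lie between 16% and 20%; here it is 16% on the mean: this step lies at the lower edge of that span, within a point of its end. Of these steps the half with a reaction energy of -75.4 kcal/mol or under has its saddle points at a median of 17%, the other half at 19%: in this class the bonds have come less far at the saddle points of the more downhill steps; this step is of the more downhill half. Beside two other classes computed alike, from the most downhill on, each with its median reaction energy and the median of how far the bonds have come at its saddle points: this step's class, 205 steps: -75.4 kcal/mol, 18%; a [2+2] cycloaddition of two ketenes to a cyclobutane-1,3-dione, 68 steps: -27.8 kcal/mol, 39%; a loss of dihydrogen from a five-membered ring (a 1,4-elimination across the ring), 128 steps: +10.1 kcal/mol, 47%. Within 2 points of the median of this step's class: there lie eight of ten or more of its steps, and so much a next step of the class has to allow for; less far the more downhill that next step is.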